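What has to be known before anything can be judged? The forecaster could see the structures and the bonds that change, but it could see no energy and no length. The reaction as drawn is `c1c([c:8](OC(F)(F)F)[cH:2][cH:9]c1)NC(=O)N[C@@H]1COc2nc([N+](=O)[O-])cn2C1.F[C:7](F)F>>C(N[C@@H]1COc2n(cc([N+]([O-])=O)n2)C1)(NC1C=C[CH:9][C@H:2]([C:8]=1OC(F)(F)F)[C:7](F)(F)F)=O`. What happens here is an attack of a small carbon radical on a ring carbon of a six-membered aromatic ring. C7, the carbon of the trifluoromethyl radical, bonds to C2, a ring carbon bearing hydrogen. C2 has C9 on one side and C8, which carries the trifluoromethoxy group, on the other. The urea nitrogen stands on the ring carbon next to C8. Two questions follow from these structures: what is the barrier, and how long is the new bond at the saddle point?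

The forecaster reasoned that the trifluoromethyl radical would be electrophilic and would benefit from charge flow out of the ring. It thought the urea nitrogen would raise the overall nucleophilicity of the ring. It judged that C2 would not be among the positions this nitrogen would activate best. The neighbouring trifluoromethoxy group was expected to withdraw inductively, and that should be unfavourable for such a radical. The forecaster concluded that the barrier would lie close to that of an unactivated arene. Long-range attraction to the large polar substrate might lower it slightly. The forecaster reasoned that the new carbon-carbon bond would be strong and the radical very reactive. From that it expected a clearly exothermic step and an early transition state. The forming bond should therefore stay long.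

Before any energy can be weighed, its terms must be fixed: barriers count from the isolated molecules, as gas-phase electronic energy. The energies and geometries come from a neural network potential, OrbMol v2.

What separates the two sides in energy? The calculation returns a -21.0 kcal/mol reaction energy, between the separated, relaxed molecules of the two sides. And what stands between them? The addition faces a 4.5 kcal/mol barrier. The blind forecast of 3.5 kcal/mol for the barrier lay 1.0 kcal/mol too low. The path was traced from a single initial conformer.

What, then, of the geometry? As drawn, C9-C2 and C2-C8 are bonds of the aromatic ring on the left and single bonds in the product. For C9-C2 the calculation finds C9-C2 at 1.39 Å in the path's first minimum, a C9-C2 distance of 1.41 Å at the transition state and a C9-C2 distance of 1.50 Å at the path's product end. For C2-C8 it has a C2-C8 length of 1.38 Å in the path's first minimum, a C2-C8 distance of 1.40 Å at the transition state and a C2-C8 distance of 1.49 Å at the path's end. There remains the new bond. Here the computed structures give C2-C7 at 1.54 Å at the path's product end and a C2-C7 distance of 2.17 Å in the transition state. The guess of 2.32 Å for C2-C7 was 0.15 Å too long. The potential mimics ωB97M-V in def2-TZVPD. To match DFT on steps of this kind, the energy of the separated reactants was raised by four tenths of a kcal/mol.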